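`CC(=O)[C:3]#[N+:2][O-:8].O=[N+]([O-])[CH:6]=[CH2:1]`

An acetyl group sits on C3 of the nitrile oxide `CC(=O)C#[N+][O-]`, and a nitro group sits on C6 of the alkene `C=C[N+](=O)[O-]`. The reaction as drawn is `CC(=O)[C:3]#[N+:2][O-:8].O=[N+]([O-])[CH:6]=[CH2:1]>>CC(=O)[C:3]1=[N:2][O:8][C@H:6]([N+](=O)[O-])[CH2:1]1`. The step drawn here, read from left to right, is a 1,3-dipolar cycloaddition of a nitrile oxide to an alkene.

The nitrile oxide presents a chain of three atoms, C3, N2 and O8. A triple bond joins C3 to N2, and a single bond joins N2 to O8. N2 bears a formal positive charge and O8 a formal negative charge. C3 carries no hydrogen: its one substituent is attached through the carbonyl carbon of the acetyl group, and that carbonyl carbon also bears a methyl group. The two ends of the alkene differ. C6 bears one hydrogen and is bonded directly to the nitrogen of the nitro group, which has formal charges of its own and keeps them through the step. C1 is a methylene end with no substituent. Each end of the three-atom chain meets one end of the alkene, with C3 joining the methylene carbon and O8 joining the carbon that bears the nitro group.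

Two bonds form, C3-C1 and O8-C6. C3-N2 drops to a double bond, and C1-C6 drops to a single bond. The new five-membered ring contains C3, N2, O8, C6 and C1. In it, C3 keeps the acetyl group, N2 and O8 are drawn without formal charges, C6 is a stereocentre bearing the nitro group and one hydrogen, and C1 is a ring methylene.

On geometries from B3LYP-D3(BJ)/def2-SVP throughout: electronic energies in the gas phase, with barriers from the separated molecules. From B3LYP-D3(BJ)/def2-SVP to B3LYP-D3(BJ)/def2-TZVP this step's barrier goes from 3.6 kcal/mol to 6.0 kcal/mol: by +2.4 kcal/mol. The 1,453 steps of its class computed alike show +2.9 kcal/mol in the median for that change, eight of ten between +2.1 kcal/mol and +4.0 kcal/mol: this step lies inside that span. In eight of ten or more of these steps the class's median, added to the barrier at B3LYP-D3(BJ)/def2-SVP, gave the barrier at B3LYP-D3(BJ)/def2-TZVP to within 1.1 kcal/mol: on a next step of the class computed alike allow for that much. Tried on this step: 6.5 kcal/mol expected, 6.0 kcal/mol found at B3LYP-D3(BJ)/def2-TZVP: off by 0.5 kcal/mol, inside the allowance.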